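Which groups sit on or next to the reacting atoms can be read from the drawn reaction, `COC(OC)[C:9](=[C:7]=[O:3])[C:4](C)=[O:6].[CH:5]#[CH:1]>>COC(OC)[c:9]1[c:7](=[O:3])[cH:1][cH:5][o:6][c:4]1C`.

C9 carries a dimethoxymethyl group: one carbon with two methoxy groups and a hydrogen. C4, bonded to C9, carries a methyl group and is double-bonded to O6, so an acetyl group stands on C9. C7 is the ketene carbon, double-bonded to C9 on one side and to O3 on the other, and it bears no further group. O6 is a carbonyl oxygen with C4 as its one neighbour. In the other molecule, C1 and C5 are joined by a triple bond, and each bears one hydrogen and no other group.

As drawn, from left to right, this step is a [4+2] cycloaddition of an alpha-oxoketene with an alkyne to a 4H-pyran-4-one.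

Which atoms meet? O6 and C7 stand at the two ends of a chain of four atoms: O6, C4, C9 and C7. C5 and C1 are the two atoms of the alkyne. Two new bonds form between these sets: O6-C5 and C7-C1. No bond breaks outright. The product ring has six atoms, running C9, C7, C1, C5, O6, C4 and back to C9.

What becomes of the bonds inside the chain? O6-C4 drops to a single bond. C9-C7 drops to a single bond. C4-C9 rises to a double bond. C5-C1 is a triple bond in the alkyne and a double bond in the product. C7-O3 is drawn as a double bond on both sides, in the ketene and in the ring ketone.

Where do the groups end up? The methyl group stays on C4, which now stands between O6 and C9 in the ring. The dimethoxymethyl group stays on C9, between C4 and C7, and its two methoxy groups are the same on both sides of the reaction. The hydrogens stay on C1 and C5, with C5 bonded to O6 and C1 bonded to C7.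

A bond's progress is the share made of its change in Wiberg bond order from end to end of the path; the energies, electronic, in the gas phase, at B3LYP-D3(BJ)/def2-SVP, count from the complex of the two partners. This step's barrier is 24.1 kcal/mol and its reaction energy -52.9 kcal/mol. At the saddle point O6-C5 measures 2.11 Å (bond order 0.23) and C7-C1 measures 2.08 Å (bond order 0.34).

At the saddle point the two forming bonds have come 26% of their way on the mean; its class, 244 steps computed alike, has a median of 24%, with eight of ten from 15% to 27%: this step lies at the upper edge of that span, within a point of its end. These steps split at their median reaction energy, -58.4 kcal/mol: the more downhill half has its saddle points at a median of 23%, the other half at 25%: in this class the bonds have come less far at the saddle points of the more downhill steps; this step is of the less downhill half. From class to class: of the 154 classes computed alike, the third whose median reaction energies are the most downhill (-108.0 kcal/mol to -35.0 kcal/mol) has its classes' saddle points at a median of 26%, the middle third 39%, the third at the uphill end (-10.0 kcal/mol to +38.3 kcal/mol) 51%; this step's class, at -58.4 kcal/mol, is of the first third; for related steps textbooks know this direction, the more downhill the earlier the saddle point, as the Hammond postulate.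

Over the steps of this step's class the bond in O6-C5's place is the further along at the saddle point in 0 of every 100, the one in C7-C1's place in 67; in 33 the two are level or no call can be made; for this step no call can be made. Eight of ten or more of the steps of this step's class keep within 9 points of its median; allow for as much on a next step of the class; less far the more downhill that next step is.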